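You asked what this ruthenium complex does to the ketone beside it, and the answer begins with the groups next to the metal, in the ruthenium pincer hydride and its ketone partner: `CCCCCCCC/C=C/[C@H]1C[C:6](=[O:2])c2ccccc2N1C.[RuH2:1]<-1<-2(<-[P](C(C)C)(C(C)C)CC[NH:3]1CC[P]2(C(C)C)C(C)C)<-[C-]#[O+]>>CCCCCCCC/C=C/[C@H]1C[C@@H:6]([O-:2])c2ccccc2N1C.[RuH+:1]<-1<-2(<-[NH:3](CC[P]2(C(C)C)C(C)C)CC[P]1(C(C)C)C(C)C)<-[C-]#[O+]`

At the start Ru1 carries carbon monoxide and an amine pincer with two diisopropylphosphino arms. Ru1 also holds H1 and a second hydrogen without a label, while H3 sits on N3 of the pincer. OrbMol v2 (a neural network potential) produced structures and energies. Now turn to the partner. C6 and O2 form a carbonyl group in a six-membered ring fused to a benzene ring, and the ring nitrogen bears a methyl group, with an alkenyl chain on the ring carbon beside it. The step is the shift of a hydride from a pincer complex of ruthenium to a carbonyl group, as far as the ion pair. As drawn, C6-H1 forms, and Ru1-H1 breaks.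

The drawing leaves some questions open. How do the partners lie in the first minimum? How far has H1 travelled at the saddle point? What holds O2 in the second minimum, and where is H1 by then?

Take the first minimum. At the start the two molecules lie together as one complex. No bond lengths are given for the start and the end, as too few were checked.

Now follow H1 in transit. C6-H1 is 1.58 Å at the saddle point, and at the transition state Ru1-H1 stands at 1.78 Å. Next come the carbonyl group and the pincer nitrogen. O2-C6 comes to 1.26 Å at the transition state, and at the saddle point Ru1-N3 measures 2.18 Å. The second hydrogen to watch is H3, which stays on N3. N3-H3 stands at 1.03 Å in the transition state, and O2···H3 is 1.93 Å in the transition structure. Then read the angles at the hydrogens. The angle Ru1-H1-C6 is 143° at the transition state, and at the transition state the angle N3-H3-O2 comes to 147°.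

In the second minimum, the step ends at an ion pair, in which O2 is held by H3 on N3. The drawing omits it, but at the end H1 is still held by Ru1 as well.

That leaves the energies. OrbMol v2 imitates ωB97M-V/def2-TZVPD, and a small network taught at this level on like steps corrected the electronic energies. Zero-point energy is left out of the electronic energies, while a hydrogen moves in this step. Counting starts at the first minimum, in gas-phase electronic energy. The path from the first minimum climbs to a saddle point 15.0 kcal/mol above the start. The start is one located arrangement of the partners, in one conformer, which need not be the lowest. Counted from the start, the final form is 11.5 kcal/mol higher. The second minimum then faces a return barrier of 3.5 kcal/mol. The remaining steps of the cycle were not computed.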